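`c1cncc([C@H:7]2[CH:6]=[CH:8][O:1]2)c1`

The starting material is a four-membered ring holding one oxygen and three carbons, and a pyridine ring hangs on one of those carbons. That carbon is C7, which is bonded to O1 and C6 and carries one hydrogen. C6 and C8 share the double bond of the small ring, and C8 is bonded to O1. The reaction as drawn is `c1cncc([C@H:7]2[CH:6]=[CH:8][O:1]2)c1>>c1cncc(/[CH:7]=[CH:6]\[CH:8]=[O:1])c1`. Then O1-C7 breaks, O1-C8 rises to a double bond, C6-C7 rises to a double bond and C8-C6 drops to a single bond. The product is an open chain with the pyridine ring at one end and a carbon-oxygen double bond at the other. The step drawn here, read from left to right, is a four-electron ring opening of a 2H-oxete.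

How high is the pass between these two structures, and what does the answer depend on? A chemist who is handed one figure needs to know what kind of energy it is and where the count starts. Barriers are counted from the reactant at its lowest located minimum; unless something else is named they are given in electronic energy, in the gas phase, at ωB97M-V/def2-TZVP//B3LYP-D3(BJ)/def2-SVP. On that footing the step has a barrier in electronic energy above the reactant at its lowest located minimum at ωB97M-V/def2-TZVP//B3LYP-D3(BJ)/def2-SVP in the gas phase that comes to 29.5 kcal/mol.

What becomes of that figure when the vibrations of the molecule come in? Zero-point energy brings a barrier in electronic energy with zero-point energy above the reactant at its lowest located minimum at ωB97M-V/def2-TZVP//B3LYP-D3(BJ)/def2-SVP in the gas phase that comes to 27.8 kcal/mol. Enthalpy comes next, with a barrier in enthalpy above the reactant at its lowest located minimum at ωB97M-V/def2-TZVP//B3LYP-D3(BJ)/def2-SVP in the gas phase that comes to 27.8 kcal/mol. And where does the free energy stand? The calculation arrives at a barrier in free energy (harmonic, 1 atm) above the reactant at its lowest located minimum at ωB97M-V/def2-TZVP//B3LYP-D3(BJ)/def2-SVP in the gas phase that comes to 28.4 kcal/mol. Changing how the low modes are treated gives a barrier in free energy (low modes after Grimme, 1 atm) above the reactant at its lowest located minimum at ωB97M-V/def2-TZVP//B3LYP-D3(BJ)/def2-SVP in the gas phase that comes to 28.0 kcal/mol.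

The standard state of a free energy is the agreed pressure or concentration at which every species is taken to stand. Changing that state brings a barrier in free energy (harmonic, 1 M) above the reactant at its lowest located minimum at ωB97M-V/def2-TZVP//B3LYP-D3(BJ)/def2-SVP in the gas phase that comes to 28.4 kcal/mol. The last of the kinds is a barrier in free energy (low modes after Grimme, 1 M) above the reactant at its lowest located minimum at ωB97M-V/def2-TZVP//B3LYP-D3(BJ)/def2-SVP in the gas phase that comes to 28.0 kcal/mol.

From where is the count made? Only one molecule takes part here, so the count starts on that molecule. The path has its own minimum at the reactant end, and that starting point carries a barrier in electronic energy above the minimum at the reactant end of the path at ωB97M-V/def2-TZVP//B3LYP-D3(BJ)/def2-SVP in the gas phase that comes to 29.5 kcal/mol.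

Where does the step lead? The step has a reaction energy of -31.0 kcal/mol in electronic energy between the minima at the two ends of the path at B3LYP-D3(BJ)/def2-SVP in the gas phase. It also shows a reaction energy of -22.9 kcal/mol in electronic energy between the minima at the two ends of the path at ωB97M-V/def2-TZVP//B3LYP-D3(BJ)/def2-SVP in the gas phase.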